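Look at the two reactants side by side before you think about any energy. The hydroxy member is `C/[N:1]=[C:6](C)/[C:3](O)=[CH:5]\N` and the hydrogen member is `C/[N:1]=[C:6](C)/[CH:3]=[CH:5]\N`. What do they share? A chain of four reacting atoms, N1, C6, C3 and C5, with a methyl group on N1, a methyl group on C6 and an amino group on C5. What has to happen in both? C5-N1 forms, and the product holds a ring of four atoms, as you see in `C[N:1]1[C:6](C)=[C:3](O)[CH:5]1N` and `C[N:1]1[CH:5](N)[CH:3]=[C:6]1C`. As drawn, C3-C5 drops to a single bond, C3-C6 rises to a double bond, and C6-N1 drops to a single bond.

Where does the one change sit? On C3, which bears a hydroxy group in one reactant and a hydrogen in the other. C3 is bonded to C5 and to C6, and it is neither of the two atoms that are joined by the new bond.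

What would you expect from that, with no computer at hand? The forecaster reasoned that a hydroxy group on C3 would compete in the reactant with the amino group on C5 for donation into the same double bond and should gain little stabilisation there. It reasoned that the hydroxy group would sit on the new double bond once the pi bond had shifted, where it mistakenly supposed that the oxygen lone pair should find a system not saturated with donor density; that double bond too bears a nitrogen donor, N1 on C6. The forecaster thought that the group could also stabilise partial positive character developing on C3 and C6. It expected both effects to be felt at the transition state. The forecaster expected the hydroxy member to have the lower barrier, and it expected the gap to be limited since the group acts at an internal position.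

Now a word on conventions: the level is B3LYP-D3/TZVP in the gas phase and the energies are given in electronic energy, unless something else is named; a barrier is counted from the reactant as the data set optimised it on its own. The energies are the RGD1 data set's own, at B3LYP-D3/TZVP; the set assigned each saddle point to its reaction with a trained classifier and reports no path followed from any of them at a DFT level; bond orders and charges are ours, at B3LYP-D3(BJ)/def2-SVP on the data set's geometries. On which member comes out below the other, the blind forecast that the hydroxy member would have the lower barrier holds: the barrier in electronic energy at B3LYP-D3/TZVP in the gas phase (above the reactant as the data set optimised it on its own) for the hydrogen member, 51.5 kcal/mol, is higher than that for the hydroxy member, 47.8 kcal/mol. In the computed difference, the barrier in electronic energy at B3LYP-D3/TZVP in the gas phase (above the reactant as the data set optimised it on its own) of the hydroxy member lies 3.7 kcal/mol below that of the hydrogen member. The blind forecast of 2.0 kcal/mol for the gap by which the hydroxy member would lie below the other, both barriers taken in electronic energy at B3LYP-D3/TZVP in the gas phase (above the reactant as the data set optimised it on its own), came out 1.7 kcal/mol too small, which counts as a hit.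

Next, look at each saddle point, where the reacting atoms form a ring of four atoms. How long is the forming bond there? The optimised structures answer: C5-N1 at the transition state of the hydrogen member, 2.18 Å, and that bond at the transition state of the hydroxy member, 2.19 Å, are about the same. For how far a bond has changed you need one definition: the bond orders are of Wiberg's kind, in the IAO basis, at B3LYP-D3(BJ)/def2-SVP on the data set's geometries. With that in hand, the transition state is early in both members. And the two sides of the step compared in energy? There, the reaction energy in electronic energy at B3LYP-D3/TZVP in the gas phase (between the molecules of the two sides, each as the data set optimised it on its own) for the hydroxy member, 26.1 kcal/mol, is lower than that for the hydrogen member, 28.8 kcal/mol.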